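`CC(C)/[CH:9]=[S+:2]/[O-:5].C[C:7]#[C:6]CO`

One position changes in this series, the group on C6 of the alkyne, and four groups are tried there: hydroxymethyl, bromo, difluoromethyl and cyanomethyl. The other reactant stays the same throughout, `CC(C)/C=[S+]/[O-]`, and the reaction as drawn for the hydroxymethyl member is `CC(C)/[CH:9]=[S+:2]/[O-:5].C[C:7]#[C:6]CO>>CC(C)[C@@H:9]1[S:2][O:5][C:6](CO)=[C:7]1C`.

I read this the way I read any scheme, starting with what is joined to what. In the first reactant, C9 carries an isopropyl group and a double bond to S2, and S2 carries O5, with a positive charge drawn on S2 and a negative charge on O5. In the alkyne, C7 carries a methyl group and C6 carries the group that varies. Two bonds form in the same step: C9-C7 and O5-C6. C9-S2 drops to a single bond, and C7-C6 goes from a triple bond to a double bond. At the transition state the reacting atoms form a ring of five atoms: C9, S2, O5, C6 and C7. The product keeps that ring, with sulfur and oxygen side by side and a double bond between C6 and C7.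

The other three alkynes are `C[C:7]#[C:6]Br`, `C[C:7]#[C:6]C(F)F` and `C[C:7]#[C:6]CC#N`. The labels carry over unchanged, and all four members share the ring of five atoms. In each one the varied group sits directly on C6, the alkyne carbon that receives O5. The atom bound to C6 sorts the members into two groups. The bromo member has bromine there, and the other three have carbon there. In the hydroxymethyl and cyanomethyl members that carbon is a methylene group, carrying a hydroxyl group in one and a cyano group in the other. In the difluoromethyl member it carries two fluorines.

Three things are worth asking of the calculation when choosing among these alkynes: the height of the barrier, the reaction energy and the shape at the top of the climb. How high is the barrier for each group? And which other quantity changes from member to member along with it?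

For the energies that come next, unless something else is named, barriers are counted from the complex of the two partners and given in electronic energy, in the gas phase, at ωB97M-V/def2-TZVP//B3LYP-D3(BJ)/def2-SVP. Take the hydroxymethyl and bromo members side by side: the barrier in electronic energy above the complex of the two partners at ωB97M-V/def2-TZVP//B3LYP-D3(BJ)/def2-SVP in the gas phase for the hydroxymethyl member, 26.7 kcal/mol, and that for the bromo member, 26.1 kcal/mol, are about the same. The difluoromethyl and cyanomethyl members make the second pair: the barrier in electronic energy above the complex of the two partners at ωB97M-V/def2-TZVP//B3LYP-D3(BJ)/def2-SVP in the gas phase for the difluoromethyl member, 25.3 kcal/mol, and that for the cyanomethyl member, 25.5 kcal/mol, are about the same. Across the four groups there is a range of 1.4 kcal/mol between the lowest and the highest value of the barrier in electronic energy above the complex of the two partners at ωB97M-V/def2-TZVP//B3LYP-D3(BJ)/def2-SVP in the gas phase in the series.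

Does the reaction energy change from member to member along with the barrier? In rising order of the reaction energy in electronic energy between the minima at the two ends of the path at ωB97M-V/def2-TZVP//B3LYP-D3(BJ)/def2-SVP in the gas phase: the bromo member, -53.9 kcal/mol; the difluoromethyl member, -48.4 kcal/mol, and the cyanomethyl member, -47.7 kcal/mol, about the same; the hydroxymethyl member, -45.2 kcal/mol.

Now the geometry at the top of the climb, where two distances are worth reading, one for each new bond. In rising order of the length of C9-C7 at the transition state: the hydroxymethyl member, 2.13 Å; the cyanomethyl member, 2.26 Å, and the difluoromethyl member, 2.27 Å, about the same; the bromo member, 2.31 Å. In rising order of the length of O5-C6 at the transition state: the difluoromethyl member, 2.11 Å, and the cyanomethyl member, 2.13 Å, and the bromo member, 2.14 Å, about the same; the hydroxymethyl member, 2.30 Å.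

Distances are one measure, and bond orders are another. By bond order is meant the Wiberg bond order in the IAO basis, at B3LYP-D3(BJ)/def2-SVP. How far have the new bonds come at the top of the climb? The transition state is early in all four members. In figures, the two forming bonds have made 31% of their change in bond order on average at the transition state of the hydroxymethyl member, and the two forming bonds have made 28% of their change in bond order on average at the transition state of the bromo member. For the other two groups, the two forming bonds have made 30% of their change in bond order on average at the transition state of the cyanomethyl member, and the two forming bonds have made 30% of their change in bond order on average at the transition state of the difluoromethyl member.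

How evenly do C9-C7 and O5-C6 change? In rising order of the synchronicity at the transition state: the hydroxymethyl member, 0.74; the cyanomethyl member, 0.90, and the bromo member, 0.93, and the difluoromethyl member, 0.93, about the same. The bromo member adds a fact of its own: at the transition state of the bromo member, C9-C7 and O5-C6 are about equally far along.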